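`COC[CH2:8][CH2:2][O:7][C:1](SC)=[S:9]`

You begin with a ring of six reacting atoms at the transition state, H8, C8, C2, O7, C1 and S9, and you can find each of them in this reaction: `COC[CH2:8][CH2:2][O:7][C:1](SC)=[S:9]>>COC[CH:8]=[CH2:2].CS[C:1](=[O:7])[SH:9]`.

The step drawn here, read from left to right, is a Chugaev elimination.

What stands on the left? One molecule, `COC[CH2:8][CH2:2][O:7][C:1](=[S:9])SC`, an ester of dithiocarbonic acid. Its alkyl side is joined through C2 to O7, and O7 is joined to C1. C1 carries a double bond to S9 and, beyond the ring, a methylthio group. C8 is the carbon next to C2; it bears H8 and, outside the ring, a methoxymethyl group.

What stands on the right? Two molecules. One is `[CH2:2]=[CH:8]COC`, allyl methyl ether, in which C2 is the methylene end of the alkene. The other is `CS[C:1](=[O:7])[SH:9]`, a dithiocarbonate with a carbonyl group at C1 and a thiol group at S9.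

Which bonds are gone? H8-C8 breaks, and C2-O7 breaks. Which bond is new? H8-S9 forms. And what becomes of the bonds between those atoms? C8-C2 rises to a double bond, O7-C1 rises to a double bond, and C1-S9 drops to a single bond.

The class is one in which one molecule becomes two; the two reaction energies told here are taken between the separate, relaxed molecules of the two sides, as the product side's energy less the reactant side's; a single level serves throughout, B3LYP-D3(BJ)/def2-SVP in the gas phase, for geometries and harmonic frequencies too. This step's reaction energy is 17.5 kcal/mol in electronic energy and 11.9 kcal/mol with zero-point energy: a correction of -5.6 kcal/mol. Splitting one molecule into two turns some vibrations into free motion; each vibration holds zero-point energy even at absolute zero, and the product side carries less of that energy. Leaving the class aside and counting all 8,144 computed steps in which one molecule becomes two, none larger than 24 non-hydrogen atoms, the corrections centre on a median of -3.8 kcal/mol, with four in five between -5.0 kcal/mol and -2.4 kcal/mol; for any such step of a class not counted here: take 3.8 kcal/mol off its electronic reaction energy; margin 1.4 kcal/mol. Counting this class alone, 152 steps give a median correction of -5.0 kcal/mol, four in five between -5.5 kcal/mol and -4.5 kcal/mol; the step told here stands under that range. The class's rule gives a further step's reaction energy with zero-point energy as its electronic reaction energy less 5.0 kcal/mol, give or take 0.5 kcal/mol, that range's farthest reach from its median; such a margin covers the correction alone and says nothing of how accurate either reaction energy is. For this step the count of molecules alone leads to 13.7 kcal/mol, the calculation to 11.9 kcal/mol: a gap of 1.8 kcal/mol, outside the count's margin of 1.4 kcal/mol. With the class's median instead, 17.5 kcal/mol less 5.0 kcal/mol makes 12.5 kcal/mol, 0.6 kcal/mol away from the computed 11.9 kcal/mol, outside the class's margin of 0.5 kcal/mol; on this step the class's rule is the closer of the two.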